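Problem. Consider the rearrangement `C[C@H:2]([O:9]N)[CH2:3][CH2:4]N>>C[C@@H:2]([CH2:4]N)[CH2:3][O:9]N`. How high is the barrier of this step, and how long are the four reacting bonds at the transition state? The convention is this: the level is B3LYP-D3(BJ)/def2-SVP in the gas phase and the energies are given in electronic energy, unless something else is named; a barrier is counted from the minimum at the reactant end of the path.

Solution. What can be read off the structures alone? In the reactant the aminooxy group is bonded through O9 to C2, the carbon that also carries the methyl group. The neighbouring methylene C3 carries the aminomethyl carbon C4. In the product the two groups have changed places. C2-O9 breaks and C3-C4 breaks. C2-C4 forms and C3-O9 forms. The reacting atoms C2, C3, C4 and O9 make up a ring of four atoms at the transition state.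

What has to be settled next is the cost of such an exchange. The forecaster reasoned that two groups would have to pass each other over a single bond in one step. It reasoned that neither migrating atom could give help that would ease the passage. The forecaster thought that no charged partner and no ring would prepare the groups, so it expected a barrier of the kind that belongs to unassisted shifts of this sort. For the geometry, the forecaster pictured a bridging oxygen at roughly equal distance from both carbons. It reasoned that the methyl group on C2 would let C2 bear some positive character, so the breaking C2-O9 contact should be somewhat longer than the forming C3-O9 contact.

How high is the climb? The optimised saddle point stands at a barrier in electronic energy above the minimum at the reactant end of the path at B3LYP-D3(BJ)/def2-SVP in the gas phase that comes to 99.0 kcal/mol. The blind forecast of 58.0 kcal/mol for the barrier in electronic energy above the minimum at the reactant end of the path at B3LYP-D3(BJ)/def2-SVP in the gas phase was 41.0 kcal/mol too low.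

Where do the four atoms stand at that point? The computed structure has 2.28 Å for C2-C4 and 2.16 Å for C3-O9 and 2.20 Å for C3-C4 and 2.24 Å for C2-O9 at the transition state. For the bond from oxygen to the methylene carbon, the forecast of 1.95 Å for C3-O9 was 0.21 Å too short. Turning to the bond that oxygen gives up: the forecast of 2.02 Å for C2-O9 was 0.22 Å too short.

How much bonding is left at these distances? Here the bond orders are of Wiberg's kind, in the IAO basis and the charges are IAO charges. On the breaking side, the bond order of C2-O9 at the transition state, 0.19, is smaller than that of C3-C4, 0.31. On the forming side, the bond order of C2-C4 at the transition state, 0.27, and that of C3-O9, 0.23, are about the same.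

In short: a barrier of 99.0 kcal/mol in electronic energy above the minimum at the reactant end of the path at B3LYP-D3(BJ)/def2-SVP in the gas phase; C2-C4 at 2.28 Å and C3-O9 at 2.16 Å and C3-C4 at 2.20 Å and C2-O9 at 2.24 Å at the transition state.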